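`C/[C:9](=N/[CH:2]=[CH2:5])[O:8]N`

A methyl group and an oxygen bearing an amino group sit on C9, and a vinyl group sits on the neighbouring nitrogen, in the step `C/[C:9](=N/[CH:2]=[CH2:5])[O:8]N>>C[C:9]1=N[CH:2]1[CH2:5][O:8]N`. A class here gathers steps in which the same bonds change; in this step a carbon-carbon bond forms, a carbon-oxygen bond forms, a carbon-oxygen bond breaks and a carbon-carbon double bond becomes a single bond; its fellow members are steps that start from one molecule, from a public data set, recomputed here. Of a structure only the changing bonds, and which of them have an atom in common, decide on membership; 10 non-hydrogen atoms is the largest member's size. The reactant is an open chain with no ring. C9 is doubly bonded to the nitrogen, and its two further neighbours are the methyl carbon and O8. O8 has two neighbours, C9 and the nitrogen of the terminal amino group. The doubly bonded nitrogen is joined on its other side to C2, a carbon with one hydrogen, and C2 is doubly bonded to C5, a methylene end. C9 and C2 share that nitrogen as a neighbour, so a bond between them closes a ring on it. C9-C2 forms and C5-O8 forms, C9-O8 breaks, and C2-C5 drops to a single bond. At the saddle point C9, C2, C5 and O8 form a ring of four atoms. New in the product `C[C:9]1=N[CH:2]1[CH2:5][O:8]N` is a three-membered ring of C9, C2 and the nitrogen; C2 now bears C5 as a side chain, and C5 bears O8 with its amino group. The two barriers told here count from the minimum at the reactant end of the path; in this class one molecule passes through the saddle point; all at B3LYP-D3(BJ)/def2-SVP in the gas phase, the geometries and harmonic frequencies too. Zero-point energy is what a molecule's vibrations keep at absolute zero; a barrier takes in its change from starting point to saddle point. -2.5 kcal/mol: that is the correction of this step, whose barrier is 84.7 kcal/mol in electronic energy and 82.2 kcal/mol with zero-point energy. Among 120 steps of this class the correction runs from -3.4 kcal/mol to -1.7 kcal/mol in four cases of five, with -2.5 kcal/mol as its median; the step told here lies inside that range. A margin of 0.9 kcal/mol around the electronic barrier less 2.5 kcal/mol took in at least four in five of these steps: keep it for a further step. Checked on this step itself: 82.2 kcal/mol from the rule, 82.2 kcal/mol from the calculation, a distance of 0.0 kcal/mol, inside the margin.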